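`O=c1c(cnc2[C@@H:2]([C:5]([N:1]([CH3:4])[CH3:6])=[O:3])CC[C@H](n12)C)C(O)=O`

A pyrimidinone ring and a partly saturated ring share a carbon-nitrogen edge, and the nitrogen of that edge also bonds to the ring carbonyl carbon and to the ring carbon bearing a methyl group. The pyrimidinone carries a carboxylic acid, while the saturated ring holds a dimethyl amide at C2, which is bonded to the carbon of the shared edge. The structure is `O=c1c(cnc2[C@@H:2]([C:5]([N:1]([CH3:4])[CH3:6])=[O:3])CC[C@H](n12)C)C(O)=O`. The moving part is C5-N1, which joins the amide carbonyl carbon to the nitrogen holding the methyl groups C4 and C6. What happens here is a turn around the carbon-nitrogen bond of a tertiary amide. C5 is bonded to C2 and O3 as well, and these bonds stay in place throughout. The origin of both energies and geometries is OrbMol v2, a neural network potential.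

The forecaster read C5-N1 as a true amide link, with the lone pair on N1 feeding the carbonyl and the methyl groups lying almost in the amide plane, and reasoned that turning the dimethylamino group out of that plane would break the overlap, with lost resonance supplying most of the barrier. It also anticipated that N1 would pyramidalise at the saddle point while the axis stretched toward a single bond. Starting from a plain dimethyl amide in the gas phase, it looked for features that would shift the figure. The branched ring carbon C2, carrying the fused heterocycle, was taken to strain the methyl group lying cis to it in the planar start, and easing that strain on twisting would bring the saddle point nearer the start. The electron-poor ring might have pulled on the carbonyl and favoured resonance, but saturated C2 was judged to insulate it, leaving only a weak effect. The methyl groups being chemically alike, the forecaster placed the end close in energy to the start, but mistakenly thought that the chiral surroundings could tell start from end, which are in fact the same molecule. It judged that the ring nitrogen near the twisted amide could add slight repulsion or stabilisation, and that the favoured saddle point would turn the lone pair on N1 away from the crowded side.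

Barriers count from the first minimum, as gas-phase electronic energy, except where stated. The computation returns a 13.5 kcal/mol barrier in electronic energy. The path started from one initial conformer. The thermal treatment returns 13.5 kcal/mol as the free energy of activation at 298 K (Grimme's treatment of low modes). The potential imitates ωB97M-V in def2-TZVPD. The end minus the start is 0.0 kcal/mol in electronic energy, too little to call one the lower. In free energy at 298 K the end lies at 0.1 kcal/mol against the start.

The methyl groups are the atoms to follow through the motion. C6 and C4 trade places: C6 is on the side of O3 before the turn, C4 after the turn. At the transition state C6 and C4 straddle the carbonyl plane and lean toward O3. The torsion angle O3-C5-N1-C6 passes from about 10° through 55° at the saddle point to about 170°, and the torsion angle O3-C5-N1-C4 reads -65° in the transition structure, against about 175° before the turn and about 10° after the turn. Distances and angles about the amide complete the picture. C5-N1 comes to 1.45 Å at the saddle, against 1.36 Å before the turn and 1.36 Å after the turn. The total of the bond angles around N1 goes from 358° before the turn to about 330° at the transition state and to 358° after the turn. C5-O3 measures 1.20 Å in the transition structure, against 1.22 Å before the turn and 1.22 Å after the turn, and C5-C2 runs from 1.53 Å before the turn to 1.52 Å at the transition state and to 1.53 Å after the turn. Only one of the two paths over the top was followed.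

The forecast can now be set against these computed figures. On the barrier in electronic energy the forecaster named 15.0 kcal/mol, which is 1.5 kcal/mol too high, and for the axis at the saddle point the guess, 1.45 Å, equals what was computed.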